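The two reactants are `O=[CH:6]C[C:7](=[O:5])O` and ammonia, `[NH3:3]`, and the product is `[NH2:3][C:6](=O)C[CH:7](O)[OH:5]`. In the carbon-containing reactant an aldehyde carbon, C6, carries the hydrogen H6 and its own carbonyl oxygen. One methylene group separates C6 from the acid carbon C7. C7 bears a hydroxyl group and the carbonyl oxygen O5. Ammonia brings the nitrogen N3 and the hydrogen H3. With labels the step is written `O=[CH:6]C[C:7](O)=[O:5].[NH3:3]>>O=[C:6](C[CH:7](O)[OH:5])[NH2:3]`. Three bonds form and two break. C6-N3 forms, and C6 becomes the carbonyl carbon of a primary amide. C6-H6 breaks. C7-H6 forms, which places the former aldehyde hydrogen on the acid carbon. N3-H3 breaks. O5-H3 forms, and C7 ends with two hydroxyl groups. C7-O5 drops to a single bond. The reacting atoms form a ring of six atoms at the transition state.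

What would one expect from these structures alone? The forecaster reasoned that the acid carbon should be a poor acceptor for a hydride. It thought that the passage of H6 across the methylene bridge would force a tight, bent arrangement. It reasoned that ammonia should be only a weak nucleophile in this medium. The forecaster concluded that five bond changes in one transition state should be very costly. On the sequence, the forecaster argued that addition of nitrogen to C6 would make H6 hydridic and free it to migrate. It reasoned that O5 would become basic enough to take H3 only once H6 had arrived on C7, so that the carbon-hydrogen bond should form before the oxygen-hydrogen bond. The forecaster judged the product pair to be less stable than aldehyde plus acid, and it expected a late transition state on that ground. It pictured the proton transfer as a distinct trailing event, so the path would run in two stages.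

Two conventions come before the path itself. For energies, what follows is electronic energy at B3LYP-D3(BJ)/def2-SVP in the gas phase wherever nothing else is named, with each barrier counted from the complex of the two partners. For the bonds, bond orders are Wiberg bond orders in the IAO basis.

The place to look at in the middle of the path is H6 between its two carbons, with H3 between N3 and O5 beside it: 50% into the stretch of the path in which the bonds change, the electronic energy at B3LYP-D3(BJ)/def2-SVP in the gas phase stands at 53.3 kcal/mol above the complex of the two partners; C7-H6 is 1.71 Å long (bond order 0.23), C6-N3 is 1.58 Å long (0.75), O5-H3 is 1.51 Å long (0.19), C6-H6 is 1.51 Å long (0.48), N3-H3 is 1.08 Å long (0.70). The top of the profile is a barrier in electronic energy above the complex of the two partners at B3LYP-D3(BJ)/def2-SVP in the gas phase that comes to 56.4 kcal/mol. Single-point energies on the same geometries yield a barrier in electronic energy above the complex of the two partners at ωB97M-V/def2-TZVP//B3LYP-D3(BJ)/def2-SVP in the gas phase that comes to 63.3 kcal/mol. As to the height, the blind forecast of 55.0 kcal/mol for the barrier in electronic energy above the complex of the two partners at B3LYP-D3(BJ)/def2-SVP in the gas phase was 1.4 kcal/mol too low, which counts as a hit.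

Where does the saddle point lie on the path? In the calculation the transition state comes at 54% of the stretch of the path in which the bonds change. The blind forecast that the transition state would be late does not hold: judged by how far the bond changes have come, the transition state is central.

Do the bonds change one after the other? For the nitrogen's new bond and the proton's arrival on oxygen, along the path C6-N3 changes before O5-H3. The same nitrogen also gives up H3, and here along the path N3-H3 lags behind C6-N3. On the hydride and the proton the verdict is this: the blind forecast that C7-H6 would change before O5-H3 along the path stays open: the calculation does not settle it. Concerning the shape of the path as a whole, the forecast that the path would run in two stages does not hold: along the path the bonds change in one stage.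

What remains is the product end, where the amide nitrogen and the two hydroxyl groups on C7 are the things to inspect: 99% into the stretch of the path in which the bonds change, the electronic energy at B3LYP-D3(BJ)/def2-SVP in the gas phase stands at 1.7 kcal/mol above the complex of the two partners; C7-H6 is 1.11 Å long (bond order 0.92), C6-N3 is 1.41 Å long (1.10), O5-H3 is 0.97 Å long (0.81), C6-H6 is 2.40 Å long (0.00), N3-H3 is 2.01 Å long (0.06).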